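The forecaster thought at once that in `COC(=O)[c:6]1[n:10][n:5][cH:3][n:11][n:1]1.C[C:7]#[C:4]Br>>COC(=O)[C@:6]12[N:10]=[N:5][C@H:3]([N:11]=[N:1]1)[C:7](C)=[C:4]2Br` the ring carbons C3 and C6 were the sites readiest to accept electrons, and, mistakenly, that the ester group on C6 would make C6 the hungrier of the two, whereas such a π acceptor makes the far carbon, C3, the hungrier. The step drawn here, read from left to right, is a Diels-Alder reaction of an azine with an alkyne. Partner A is `COC(=O)[c:6]1[n:10][n:5][cH:3][n:11][n:1]1`, which bears N1, C3, N5, C6, N10 and N11, and partner B is `C[C:7]#[C:4]Br`, which bears C4 and C7.

Read from the drawing, two new carbon-carbon bonds form, C6-C4 and C3-C7. In the drawn product C4-C7 is a double bond, with the bromine still on C4 and the methyl group still on C7. N1-N11 and N10-N5 are drawn there as double bonds too.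

The forecaster reasoned that the methyl group on C7 would push electron density toward C4. It reasoned that the bromine on C4 could donate a little through its lone pairs as well. The forecaster concluded that C4 would be the readier electron giver of the two alkyne carbons, and, from its premise about the ester, that the best pairing would be C4 with C6. The forecaster expected C6-C4 to be the shorter of the two forming bonds at the transition state, with C3-C7 the longer. The forecaster thought a stiff triple bond would make the alkyne a poor partner. It judged one ester group on the ring to be only moderate help. It reasoned that bringing two molecules into one cyclic arrangement would cost free energy as well, counted from the complex of the two partners. The forecaster inferred its barrier figure from these points. The forecaster pictured a central transition state, neither very early nor very late.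

Now the structure itself. The optimised saddle point has C6-C4 at 2.33 Å at the transition state. The forecast of 2.20 Å for C6-C4 came out 0.13 Å too short, which counts as a hit. On the other side of the ring sits C3-C7 at 2.16 Å. The forecast of 2.45 Å for C3-C7 came out 0.29 Å too long. The guess that C6-C4 would be the shorter of the two forming bonds does not hold. The ring closes in the product with C6-C4 at 1.50 Å at the product end of the path and C3-C7 at 1.50 Å.

How far have the bonds come at the saddle point? By bond order is meant the Wiberg bond order in the IAO basis, by charge the IAO charge, at B3LYP-D3(BJ)/def2-SVP. The new bonds show a bond order of 0.26 for C6-C4 at the transition state and a bond order of 0.32 for C3-C7. The nitrogen pairs stand at a bond order of 1.59 for N1-N11 and a bond order of 1.58 for N10-N5. The alkyne carbons show a bond order of 2.39 for C4-C7. C6-C4 has covered 25% of the way to its product bond order, and C3-C7 has covered 31% of the way to its product bond order. On average the two forming bonds stand at 28% of their change in bond order. The saddle point carries a synchronicity of 0.89 at the transition state. The blind forecast that the transition state would be central does not hold: the saddle point is early. The path runs in one stage. Charge has shifted by this point as well: partner A has taken up 0.10 e of charge at the transition state, and partner B has given up 0.10 e of charge at the transition state.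

Now the cost of getting there: unless the sentence names something else, read every energy as free energy (low modes after Grimme, 1 atm) at ωB97M-V/def2-TZVP on geometries from B3LYP-D3(BJ)/def2-SVP in the gas phase and every barrier as measured from the complex of the two partners. On the orbital side, the gap from the HOMO of partner A to the LUMO of partner B at B3LYP-D3(BJ)/def2-SVP, 7.1 eV, is larger than the gap from the HOMO of partner B to the LUMO of partner A at B3LYP-D3(BJ)/def2-SVP, 3.6 eV. Pulling the two molecules into their saddle shapes has its price, and the electronic distortion energy of partner A at B3LYP-D3(BJ)/def2-SVP in the gas phase, 15.8 kcal/mol, and that of partner B, 15.8 kcal/mol, are about the same. Beyond the saddle point the path ends with a -34.1 kcal/mol reaction energy in free energy (low modes after Grimme, 1 atm) between the minima at the two ends of the path at ωB97M-V/def2-TZVP//B3LYP-D3(BJ)/def2-SVP in the gas phase. That leaves the free-energy climb from the complex. Level after level on the same structures (the saddle point and the minima on both sides, from B3LYP-D3(BJ)/def2-SVP), the barrier in free energy (low modes after Grimme, 1 atm) above the complex of the two partners in the gas phase reads 24.2 kcal/mol at B3LYP-D3(BJ)/def2-SVP, 25.9 kcal/mol at B3LYP/6-31G(d), 22.5 kcal/mol at B3LYP-D3(BJ)/6-31G(d), 24.7 kcal/mol at B3LYP-D3(BJ)/def2-TZVP and 26.5 kcal/mol at ωB97M-V/def2-TZVP. The blind forecast of 27.0 kcal/mol for the barrier in free energy (low modes after Grimme, 1 atm) above the complex of the two partners at ωB97M-V/def2-TZVP//B3LYP-D3(BJ)/def2-SVP in the gas phase came out 0.5 kcal/mol too high, which counts as a hit.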